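What changes in `CN[C:7](O)([C:3]#N)[C-:9]=[NH2+:8]>>CN/[C:7](O)=[C:9](\[C:3]#N)[NH2:8]`, and how far does its barrier depend on the way it is calculated?

C9-C3 has to form and C7-C3 has to break. A class here gathers steps in which the same bonds change; in this step a carbon-carbon bond forms, a carbon-carbon bond breaks, a carbon-carbon single bond becomes a double bond and a carbon-nitrogen double bond becomes a single bond; its fellow members are steps that start from one molecule, from a public data set, recomputed here. The class takes in which changing bonds share an atom and leaves out all else in a structure; in size the members go up to 10 non-hydrogen atoms.

Take the reactant, `CN[C:7](O)([C:3]#N)[C-:9]=[NH2+:8]`, an open chain of eight non-hydrogen atoms. C7 carries four groups: a methylamino group, a hydroxyl group, the cyano group through C3, and C9. C9 bears no hydrogen and carries the formal negative charge; it is doubly bonded to N8, which has two hydrogens and the formal positive charge. C7 and C9 are neighbours, so the cyano group passes across one carbon-carbon bond. C9-N8 drops to a single bond and C7-C9 rises to a double bond. At the saddle point C3, C7 and C9 form a three-membered ring, with N8 outside it. The product, `CN/[C:7](O)=[C:9](/[NH2:8])[C:3]#N`, has its new double bond between C7 and C9, and the formal charges are gone: C7 now bears the methylamino and hydroxyl groups, C9 the amino and cyano groups, and as drawn the cyano group and the methylamino group lie on the same side of that double bond.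

Counted from the minimum at the reactant end of the path: electronic energies, gas phase, geometries from B3LYP-D3(BJ)/def2-SVP throughout. The barrier of this step: 19.2 kcal/mol at B3LYP/def2-SVP; 19.5 kcal/mol at B3LYP-D3(BJ)/def2-SVP; the move, +0.3 kcal/mol. Of its class 137 steps are computed alike: for them that move has a median of +0.2 kcal/mol, and eight of ten lie between -0.4 kcal/mol and +0.6 kcal/mol: this step lies inside that span. The class's median move is small, +0.2 kcal/mol, so it is the allowance that counts; the barrier at B3LYP-D3(BJ)/def2-SVP of a next step computed alike is estimated by its barrier at B3LYP/def2-SVP with the class's median added, give or take 0.6 kcal/mol: the sum lay that near in eight of ten or more of the steps counted. If nothing is added, this step's barrier at B3LYP/def2-SVP is 0.3 kcal/mol off the one at B3LYP-D3(BJ)/def2-SVP; adding the median gives 19.4 kcal/mol and leaves 0.1 kcal/mol: within the allowance. This step belongs to the 137 steps counted.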